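The question: for the reaction `COc1ccc2nccc(CC[C@H]3OC[C@H]([N@H+:8](Cc4ccc(Cl)c(Cl)c4)[C@:1](C)(Oc4ccccc4)[O-:11])CO3)c2c1.c1c[c:6](=[O:2])[nH:7]cc1>>c1c(C[N:8]([C@H]2CO[C@H](CCc3c4cc(ccc4ncc3)OC)OC2)[C@:1](C)(Oc2ccccc2)[OH:11])ccc(c1Cl)Cl.[OH:2][c:6]1cccc[n:7]1`, how high does the barrier lie, and where do H7 and H8 stand at the transition state?

The forecaster could see the structures, the bonds that change, the level and the medium, and it could see no number of the calculation. In the substrate, N8 carries H8, a positive formal charge, a dichlorobenzyl group and a ring carbon. C1 carries N8, a methyl group, a phenoxy group and O11, and O11 bears a negative formal charge. In the pyridone, H7 sits on N7 and O2 is double-bonded to C6. In the products, O11 bears the former H7, O2 bears the former H8, and the pyridone has become the hydroxypyridine. Two bonds form, O11-H7 and H8-O2, and two break, N8-H8 and N7-H7.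

As drawn, the step is a proton relay through 2-pyridone that turns a zwitterionic tetrahedral adduct into the neutral one.

The forecaster reasoned that the separated charges of the substrate would be very costly in the gas phase. Neutralising them should be strongly exergonic even after paying for the tautomer change of the pyridone. A strongly exergonic step between pre-organised partners should have a very low barrier. The heavy atoms should need to move very little. The forecaster expected free energy corrections to remove much of the electronic barrier. For the geometry, the forecaster judged O11 the strongest base present and expected H7 to shift toward it first. That should make O2 basic enough to pull on H8. The forecaster reasoned that an exergonic step should keep H8 closer to N8 at the saddle. N8-H8 should be clearly stretched, and H8-O2 should be a short contact.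

Both geometries and energies were produced by OrbMol v2, a neural network potential. The measure is gas-phase free energy (Grimme's treatment of low modes, 1 atm and 298 K), from the reactant-side minimum; at the start of the path the molecules lie together as one complex.

For this step the calculation returns a barrier of 1.7 kcal/mol. The blind guess of 3.0 kcal/mol for the barrier turned out 1.3 kcal/mol too high. This step has a reaction energy that comes to -3.4 kcal/mol from the first minimum to the last, where the products remain together as one complex. The start is one located arrangement of the partners, in one conformer, which need not be the lowest.

What remains is the geometry of the two moving hydrogens, beginning with H7. On the pyridone's side, the computed structures have N7-H7 at 1.04 Å at the path's reactant end and N7-H7 measuring 1.34 Å in the transition structure. On the side of O11, they have an O11-H7 length of 1.17 Å in the transition structure and O11-H7 measuring 0.99 Å at the product end of the path.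

The Wiberg bond orders stem from GFN2-xTB. H7 carries an O11-H7 bond order of 0.50 at the saddle point and an N7-H7 bond order of 0.37. H8 carries an N8-H8 bond order of 0.67 and an H8-O2 bond order of 0.21. The heavy atoms show a C1-O11 bond order of 1.16, an N8-C1 bond order of 0.80 and an O2-C6 bond order of 1.37.

Now the lengths around H8. The nitrogen side of the substrate has N8-H8 at 1.05 Å at the path's reactant end and N8-H8 measuring 1.11 Å at the transition state. The forecast of 1.18 Å for N8-H8 was 0.07 Å too long. Set beside the bond that H7 leaves, N8-H8 in the transition state, 1.11 Å, is shorter than N7-H7, 1.34 Å. The oxygen side of the pyridone has H8-O2 measuring 0.99 Å at the path's end and H8-O2 measuring 1.46 Å in the transition state. The guess of 1.38 Å for H8-O2 was 0.08 Å too short. The potential imitates ωB97M-V in def2-TZVPD. The energy of the saddle point was lowered by three tenths of a kcal/mol, a shift fitted to DFT on similar steps.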